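`CO[C:8]([CH:9]=[CH2:7])=[CH2:4].O=C1NC(=O)[CH:6]=[CH:3]1`

Notes on this series, for later me. Two bonds have to be made, C7-C3 and C4-C6, and nothing breaks outright. Around them the double bonds shift: C8-C4, C7-C9 and C3-C6 each drop to a single bond, and C9-C8 rises to a double bond. With the methoxy member as the worked drawing, the whole change is `CO[C:8]([CH:9]=[CH2:7])=[CH2:4].O=C1NC(=O)[CH:6]=[CH:3]1>>CO[C:8]1=[CH:9][CH2:7][C@@H:3]2C(=O)NC(=O)[C@@H:6]2[CH2:4]1`.

The diene `[CH2:7]=[CH:9][C:8](=[CH2:4])OC` brings C7, C9, C8 and C4 in a row, and the five-membered ring partner `O=C1[CH:3]=[CH:6]C(=O)N1` brings C3 and C6, its two ring carbons that carry hydrogen. These six atoms form a ring at the transition state, in all seven members. The product `CO[C:8]1=[CH:9][CH2:7][C@@H:3]2C(=O)NC(=O)[C@@H:6]2[CH2:4]1` has a six-membered carbon ring fused to the five-membered ring along C3-C6, with its double bond at C9-C8.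

Open questions. How high is the barrier for each group? How far has each new bond come at the saddle point? Which other quantity moves along with the barrier?

Only the group on C8 differs. C8 is an inner carbon of the diene, bonded directly to C4, the end that forms C4-C6, and C9 stands between it and C7. The ring partner is identical throughout, and the labels are the same in every member. Sorting by the atom that joins the group to C8 gives three sets. Oxygen: the methoxy member. Carbon: the ethyl, trifluoromethyl and methyl members, where the ethyl group has two carbons, the methyl group has one, and the trifluoromethyl group, as in `[CH2:7]=[CH:9][C:8](=[CH2:4])C(F)(F)F`, has one carbon bearing three fluorines. Halogen: the fluoro, bromo and chloro members, as in `[CH2:7]=[CH:9][C:8](=[CH2:4])Br`, with the halogen directly on C8.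

Now the climb. Unless something else is named, an energy here is an electronic energy at ωB97M-V/def2-TZVP on geometries from B3LYP-D3(BJ)/def2-SVP in the gas phase, and a barrier is counted from the separated molecules. The members are compared by their exo transition states, and the endo ones are left out. Methoxy against ethyl: the barrier in electronic energy above the separated molecules at ωB97M-V/def2-TZVP//B3LYP-D3(BJ)/def2-SVP in the gas phase for the ethyl member, 14.7 kcal/mol, is lower than that for the methoxy member, 16.2 kcal/mol. Next pair, a halogen and the carbon group with three fluorines: the barrier in electronic energy above the separated molecules at ωB97M-V/def2-TZVP//B3LYP-D3(BJ)/def2-SVP in the gas phase for the fluoro member, 16.3 kcal/mol, is higher than that for the trifluoromethyl member, 14.0 kcal/mol. Then methyl beside bromo: the barrier in electronic energy above the separated molecules at ωB97M-V/def2-TZVP//B3LYP-D3(BJ)/def2-SVP in the gas phase for the methyl member, 15.4 kcal/mol, and that for the bromo member, 15.0 kcal/mol, are about the same. The chloro diene remains, with a barrier of 15.2 kcal/mol in electronic energy above the separated molecules at ωB97M-V/def2-TZVP//B3LYP-D3(BJ)/def2-SVP in the gas phase for the chloro member. Across all seven, the calculation gives a range of 2.3 kcal/mol between the lowest and the highest value of the barrier in electronic energy above the separated molecules at ωB97M-V/def2-TZVP//B3LYP-D3(BJ)/def2-SVP in the gas phase in the series.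

Does the saddle point itself differ between the groups? Take C4-C6, the new bond next to the carbon that bears the group. In rising order of the length of C4-C6 at the transition state: the methoxy member, 2.20 Å; the bromo member, 2.25 Å, and the chloro member, 2.25 Å, and the fluoro member, 2.26 Å, and the methyl member, 2.26 Å, and the trifluoromethyl member, 2.26 Å, and the ethyl member, 2.27 Å, about the same. For the methoxy member and the other new bond, the optimised structure has a C7-C3 distance of 2.32 Å at the transition state of the methoxy member.

One convention before going on: bond orders are Wiberg bond orders in the IAO basis, at B3LYP-D3(BJ)/def2-SVP. How far along is each new bond at the saddle point? The transition state is early in all seven members. C7-C3 has made 31% of its change in bond order at the transition state of the methoxy member, and C4-C6 has made 39% of its change in bond order. At the transition state of the methyl member, C4-C6 and C7-C3 are about equally far along, and C4-C6 and C7-C3 are about equally far along at the transition state of the trifluoromethyl member.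

Last quantity: the reaction energy, member by member, in the same three sets. The group joined through oxygen comes out with a reaction energy of -49.0 kcal/mol in electronic energy between the separate, relaxed molecules of the two sides at ωB97M-V/def2-TZVP//B3LYP-D3(BJ)/def2-SVP in the gas phase for the methoxy member. Among the groups joined through carbon, there is a reaction energy of -49.8 kcal/mol in electronic energy between the separate, relaxed molecules of the two sides at ωB97M-V/def2-TZVP//B3LYP-D3(BJ)/def2-SVP in the gas phase for the ethyl member. Next to it stands a reaction energy of -49.1 kcal/mol in electronic energy between the separate, relaxed molecules of the two sides at ωB97M-V/def2-TZVP//B3LYP-D3(BJ)/def2-SVP in the gas phase for the methyl member. The third of that set has a reaction energy of -51.2 kcal/mol in electronic energy between the separate, relaxed molecules of the two sides at ωB97M-V/def2-TZVP//B3LYP-D3(BJ)/def2-SVP in the gas phase for the trifluoromethyl member. The halogens start with a reaction energy of -47.3 kcal/mol in electronic energy between the separate, relaxed molecules of the two sides at ωB97M-V/def2-TZVP//B3LYP-D3(BJ)/def2-SVP in the gas phase for the fluoro member. Then come a reaction energy of -48.7 kcal/mol in electronic energy between the separate, relaxed molecules of the two sides at ωB97M-V/def2-TZVP//B3LYP-D3(BJ)/def2-SVP in the gas phase for the chloro member and a reaction energy of -48.7 kcal/mol in electronic energy between the separate, relaxed molecules of the two sides at ωB97M-V/def2-TZVP//B3LYP-D3(BJ)/def2-SVP in the gas phase for the bromo member.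

Does the reaction energy go along with the barrier here?

Among the seven members, in every pair that differs in both, the lower barrier in electronic energy above the separated molecules at ωB97M-V/def2-TZVP//B3LYP-D3(BJ)/def2-SVP in the gas phase goes with the lower reaction energy between the separate, relaxed molecules of the two sides; in two further pairs the barrier differs though the reaction energy does not.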